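`CC(C)(C)[C@H]1C[C@H:3]2[N:8]=[N:7][C@@H:9]1[CH:5]=[N:2]2>>CC(C)(C)[C@H]1C[CH:3]=[N:2][CH:5]=[CH:9]1.[N:7]#[N:8]`

`CN(C)C(=O)[C@H]1C[C@H:3]2[N:8]=[N:7][C@@H:9]1[CH:5]=[N:2]2>>CN(C)C(=O)[C@H]1C[CH:3]=[N:2][CH:5]=[CH:9]1.[N:7]#[N:8]`

As drawn, from left to right, either reaction is a retro-Diels-Alder loss of dinitrogen from the bridged adduct of an azine and an alkene or allene.

What stays the same in both reactions is the bridged core: the tert-butyl member and the dimethylcarbamoyl member each start from one bicycle, and all of its rings are six-membered. Three bridges of two atoms each link the bridgeheads C3 and C9: N8 and N7, joined by a double bond; N2 and C5, also joined by a double bond; and a saturated bridge of a methylene carbon on C3 and a substituted ring carbon on C9. As drawn, two bonds break, C9-N7 and N8-C3, and no new pair of atoms becomes bonded. N7-N8 rises to a triple bond. C3-N2 rises to a double bond, C9-C5 rises to a double bond, and N2-C5 drops to a single bond. The one group changed stands on the substituted ring carbon of the saturated bridge: a tert-butyl group in the tert-butyl member, and a dimethylcarbamoyl group, bound through its carbonyl carbon, in the dimethylcarbamoyl member. That ring carbon is bonded to C9, so the group sits next to an atom whose bond to nitrogen breaks. The products are dinitrogen and a six-membered ring with one nitrogen atom and two double bonds, which still carries the group.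

For either member a barrier is the height above the reactant at its lowest located minimum; two barriers that lie 1.0 kcal/mol or less apart count as too close to call; the numbers compared are electronic energies in the gas phase; no structure is optimised anew for either level: the geometries are those of B3LYP-D3(BJ)/def2-SVP.

The tert-butyl member comes to a barrier of 9.3 kcal/mol at B3LYP-D3(BJ)/def2-SVP, the dimethylcarbamoyl member to one of 7.4 kcal/mol: the two lie 1.9 kcal/mol apart, and the dimethylcarbamoyl member has the lower barrier.

For the tert-butyl member the barrier at ωB97M-V/def2-TZVP is 12.9 kcal/mol, for the dimethylcarbamoyl member it is 10.7 kcal/mol, a gap of 2.2 kcal/mol with the dimethylcarbamoyl member as the lower.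

The tert-butyl member's barrier moves by +3.6 kcal/mol from B3LYP-D3(BJ)/def2-SVP to ωB97M-V/def2-TZVP, the dimethylcarbamoyl member's by +3.3 kcal/mol; with its sign, as the dimethylcarbamoyl member's barrier less the tert-butyl member's, the gap reads -1.9 kcal/mol and then -2.2 kcal/mol: a move of 0.3 kcal/mol.

For the 416 pairs counted in this class, which 385 reactions make up, the same change of level moves a barrier by 3.4 kcal/mol in the median and a pair's gap by 0.2 kcal/mol, sizes without sign; eight of ten gaps move by 0.4 kcal/mol or less; taken over the 71 pairs whose gap is called at B3LYP-D3(BJ)/def2-SVP: the same order at ωB97M-V/def2-TZVP in 56, the other order in none, too close to call in 15; the class's count takes in this pair too.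

As for a further pair of this class, the gap at B3LYP-D3(BJ)/def2-SVP stands for the gap at ωB97M-V/def2-TZVP, give or take 0.4 kcal/mol in eight cases of ten; the barriers themselves move at least twice as far: 3.4 kcal/mol in the median against 0.2 kcal/mol; these numbers leave aside how near either level comes to the truth.

Worked on this pair: a move of 0.3 kcal/mol, within the allowance of 0.4 kcal/mol; the dimethylcarbamoyl member has the lower barrier at B3LYP-D3(BJ)/def2-SVP and at ωB97M-V/def2-TZVP alike: the order holds.

How often such an estimate holds was counted on some computed cases of the class; for further cases it may hold less often.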